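`CN(C)C[CH:9](N)[CH2:6][OH:4]`

C9-H6 has to form, and C6-H6 and C9-C6 have to break, with C6-O4 as the bond that changes order, and the reaction as drawn is `CN(C)C[CH:9](N)[CH2:6][OH:4]>>[H]/[O+:4]=[C-:6]\[H].CN(C)C[CH2:9]N`. By its class are meant the steps of two public data sets, computed anew, that share its pattern of bonds formed, broken and changed in order between the same elements. The starting material is an amino alcohol built on a chain of three carbons. One end of the chain is a methylene carrying a dimethylamino group. The middle carbon, C9, bears a primary amino group and one hydrogen, and it is joined to that methylene and to C6. The other end, C6, is a methylene bearing the hydroxyl oxygen O4 and two hydrogens, one of which is named H6. Neither nitrogen is a labelled atom, and both amino groups stay as drawn from one side of the arrow to the other. One molecule goes in and two come out. The hydrogen H6 passes from C6 to C9: C6-H6 breaks and C9-H6 forms. C9-C6 breaks in the same step, and the chain of three carbons is cut into two pieces. At the saddle point C9, C6 and H6 form a ring of three atoms, and C6-O4 lies outside that ring. C6-O4 rises to a double bond in the small product, which holds two heavy atoms: C6 bears one hydrogen and a formal negative charge, and O4 bears its hydroxyl hydrogen and a formal positive charge. In the diamine, C9 is now a methylene, with the former H6 in the place that C6 held.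

Electronic energies in the gas phase, barriers from the minimum at the reactant end of the path; both levels on geometries from B3LYP-D3(BJ)/def2-SVP. This step's barrier reads 89.0 kcal/mol at M06-2X/def2-TZVP and 88.1 kcal/mol at ωB97M-V/def2-TZVP, a move by -0.9 kcal/mol. Over 223 steps of the class, computed alike, that change has a median of -0.8 kcal/mol; its middle eight tenths run from -2.2 kcal/mol to -0.2 kcal/mol: this step lies inside that span. In eight of ten or more of these steps the class's median, added to the barrier at M06-2X/def2-TZVP, gave the barrier at ωB97M-V/def2-TZVP to within 1.4 kcal/mol: on a next step of the class computed alike allow for that much. For this step the sum is 88.2 kcal/mol and the barrier at ωB97M-V/def2-TZVP 88.1 kcal/mol: 0.1 kcal/mol apart, within the allowance; without the median added the miss is 0.9 kcal/mol; this step is itself among the 223 steps counted.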